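The groups at the reacting atoms can be read from the reaction as drawn, `C[C:6](=[O:7])/[CH:2]=[C:4](/c1ccc(F)cc1)[CH3:3]>>C/[C:6]([OH:7])=[CH:2]/[C:4](c1ccc(F)cc1)=[CH2:3]`. In the reactant `C[C:6](=[O:7])/[CH:2]=[C:4](\[CH3:3])c1ccc(F)cc1`, the carbonyl carbon C6 bears a methyl group and the oxygen O7, and it is joined to the alkene carbon C2, which carries one hydrogen. C2 is double-bonded to C4, and C4 bears a para-fluorophenyl group and the methyl carbon C3, one of whose hydrogens is the named H3. The step drawn here, read from left to right, is a [1,5] sigmatropic shift of hydrogen from a methyl group, cis to the carbonyl group, to the oxygen of an enone or enal, giving a dienol. Two drawn bonds are involved in the transfer: H3-C3 breaks and H3-O7 forms. The chain between C3 and O7 changes its bonding as well. C3-C4 rises to a double bond, and C4-C2 drops to a single bond. C2-C6 rises to a double bond, and C6-O7 drops to a single bond. The product `[CH2:3]=[C:4](/[CH:2]=[C:6](/C)[OH:7])c1ccc(F)cc1` is a dienol in which O7 and H3 form a hydroxyl group on C6, and C3 is a methylene end on C4. Gas phase, electronic energies, barriers from the reactant at its lowest located minimum; the geometries come from B3LYP-D3(BJ)/def2-SVP. This step's barrier is 26.3 kcal/mol at B3LYP/def2-SVP and 26.0 kcal/mol at B3LYP-D3(BJ)/def2-SVP: it moves by -0.3 kcal/mol. The median move among 225 steps of its class computed alike is -0.3 kcal/mol; between -0.6 kcal/mol and +0.2 kcal/mol fall eight of ten moves: this step lies inside that span. At -0.3 kcal/mol the class's median move adds little, so the allowance matters most; the class's median added to the barrier at B3LYP/def2-SVP estimates the barrier at B3LYP-D3(BJ)/def2-SVP for a next step computed alike, 0.5 kcal/mol being the allowance: eight of ten or more of the counted steps lay inside. Before anything is added, this step's two barriers stand 0.3 kcal/mol apart; the sum comes to 26.0 kcal/mol with the median, 0.0 kcal/mol away: within the allowance. This step is itself among the 225 steps counted.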